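Student: If somebody sees only the drawn structures of this cycloaddition, how close can a blind estimate of its transition state come to the calculation?

Let us begin with what the forecaster could see, and what not. It had the two drawn molecules, the product, the list of bonds that change, and the method and medium for which a barrier was asked. It had no energy, no length and no bond order from the calculation. To name the molecules: partner A is `[CH2:1]=[N+:4](C)[N-:2]C(=O)OC`, which bears C1, N2 and N4, and partner B is `[CH2:3]=[CH:9]C=O`, which bears C3 and C9. In partner A the methylene carbon C1 is doubly bonded to the positively charged, methyl-bearing N4. N4 in turn is bonded to the negatively charged N2, which carries the methyl ester group. In partner B the terminal carbon C3 is doubly bonded to C9, and C9 carries the aldehyde group. In the product, `COC(=O)[N:2]1[C@@H:9](C=O)[CH2:3][CH2:1][N:4]1C`, a five-membered ring has closed. C1-C3 forms and N2-C9 forms, and both double bonds are drawn as single bonds in the ring.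

Now the reasoning. The forecaster reasoned that the aldehyde group pulls electron density out of the alkene, so that C3 should be the more electrophilic of the two alkene carbons. It thought that the ester group on N2 spreads out the negative charge there and should dampen the nucleophilicity of that nitrogen. The forecaster concluded that the carbon-carbon contact would be markedly shorter at the transition state than the nitrogen-carbon contact. For the barrier, the forecaster pictured a stabilised dipole meeting an activated alkene and expected an ordinary climb out of the complex. The forecaster judged that both new bonds would stand roughly midway between apart and made, with the double bonds only partly disrupted, and that the transition state would therefore be central.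

With that on the table we can turn to the optimised saddle point, which has the endo shape with partner B in its s-cis form. Take the carbon-carbon contact to start with: the geometry has C1-C3 at 2.14 Å at the transition state. For this distance, the forecast of 2.20 Å for C1-C3 was 0.06 Å too long, which counts as a hit. The other contact of the ring appears as N2-C9 at 2.41 Å. The forecast of 2.50 Å for N2-C9 was 0.09 Å too long, which counts as a hit. For scale, the finished ring shows C1-C3 at 1.55 Å at the product end of the path and N2-C9 at 1.46 Å.

Lengths alone leave open how far the bonding has come, and for that we need bond orders. A word on definitions: by bond order is meant the Wiberg bond order in the IAO basis, by charge the IAO charge, at B3LYP-D3(BJ)/def2-SVP. In this measure, the bond order of C1-C3 at the transition state, 0.40, is larger than that of N2-C9, 0.19. Set against the product values, C1-C3 has covered 38% of the way to its product bond order at the transition state, while N2-C9 has covered 18% of the way to its product bond order. The two old double bonds can be asked the same thing, and the saddle point has C1-N4 with a bond order of 1.37 and C3-C9 with a bond order of 1.52. Over the pair of new bonds, on average the two forming bonds stand at 28% of their change in bond order. Regarding where that puts the saddle point along the path, the blind forecast that the transition state would be central does not hold: the transition state is early.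

What remains is the height of the climb. The convention comes before any value: what follows is electronic energy at M06-2X/def2-TZVP on geometries from B3LYP-D3(BJ)/def2-SVP in the gas phase wherever nothing else is named, with each barrier counted from the complex of the two partners. The end of the path is characterised by a -39.2 kcal/mol reaction energy in electronic energy between the minima at the two ends of the path at M06-2X/def2-TZVP//B3LYP-D3(BJ)/def2-SVP in the gas phase. Two other methods applied to the same geometries give a sense of the spread. One of them yields a barrier in electronic energy above the complex of the two partners at ωB97X-D/def2-TZVP//B3LYP-D3(BJ)/def2-SVP in the gas phase that comes to 9.0 kcal/mol. The other yields a barrier in electronic energy above the complex of the two partners at M06-2X/6-311+G(d,p)//B3LYP-D3(BJ)/def2-SVP in the gas phase that comes to 8.8 kcal/mol. At the method for which the estimate was asked, the climb is a barrier in electronic energy above the complex of the two partners at M06-2X/def2-TZVP//B3LYP-D3(BJ)/def2-SVP in the gas phase that comes to 9.6 kcal/mol. Set beside that number, the blind forecast of 13.0 kcal/mol for the barrier in electronic energy above the complex of the two partners at M06-2X/def2-TZVP//B3LYP-D3(BJ)/def2-SVP in the gas phase was 3.4 kcal/mol too high.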